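I begin with what sits on the reacting atoms. The reactant is `C#[C:2][CH:8](C)[C:1](N)=[O:3]`. C8 is the centre of it. C8 carries a methyl group and a hydrogen. It also carries C2, the inner carbon of a terminal alkyne. Its fourth neighbour is C1, the carbon of an amide group, and C1 holds a nitrogen and the carbonyl oxygen O3. I need one more label, on the outer alkyne carbon: `C[CH:8]([C:2]#[CH:5])[C:1](N)=O`. There it is C5, triple-bonded to C2.

Two groups on C8 concern me, the alkyne and the amide. Each channel cuts one of them off C8 and bonds it to an atom of the other.

Channel 1 is `C#[C:2][CH:8](C)[C:1](N)=[O:3]>>C#[C:2][O:3]/[C:1](N)=[CH:8]\C`. In channel 1, C2-O3 forms and C8-C2 breaks. In channel 1, C8-C1 rises to a double bond and C1-O3 drops to a single bond.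

Channel 2 is `C[CH:8]([C:2]#[CH:5])[C:1](N)=O>>C[CH:8]=[C:2]=[CH:5][C:1](N)=O`. In channel 2, C1-C5 forms and C8-C1 breaks. In channel 2, C8-C2 rises to a double bond and C2-C5 drops to a double bond.

In each channel the reacting atoms form a ring of four atoms at the transition state. In channel 1 these are C8, C2, O3 and C1. In channel 2 they are C8, C1, C5 and C2. The ring size is shared. The atoms in it differ.

What would a reader of the structures alone say? The forecaster reasoned that an alkynyl carbon would be a poor migrating group. It thought that a new carbon-oxygen bond to such a carbon would be of no special strength. The forecaster expected a tight ring with scant electronic help in channel 1. The forecaster reasoned that a carbonyl carbon would migrate readily, since its pi system and the nitrogen lone pair could take and give density at the bridge. It thought that the triple bond would be a polarisable receiver. The forecaster expected that channel 2 would have the lower barrier, and it guessed a size for the gap.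

One convention for all that comes: barriers are counted from the reactant as the data set optimised it on its own; unless something else is named they are given in electronic energy, in the gas phase, at B3LYP-D3/TZVP. The energies are the RGD1 data set's own, at B3LYP-D3/TZVP; the set assigned each saddle point to its reaction with a trained classifier and reports no path followed from any of them at a DFT level; bond orders and charges are ours, at B3LYP-D3(BJ)/def2-SVP on the data set's geometries. The blind forecast that channel 2 would have the lower barrier holds: the barrier in electronic energy at B3LYP-D3/TZVP in the gas phase (above the reactant as the data set optimised it on its own) on channel 1, 92.7 kcal/mol, is higher than that on channel 2, 76.3 kcal/mol. On the size of the separation: the blind forecast of 8.0 kcal/mol for the gap by which channel 2 would lie below the other, both barriers taken in electronic energy at B3LYP-D3/TZVP in the gas phase (above the reactant as the data set optimised it on its own), came out 8.4 kcal/mol too small.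

Side by side, the barrier in electronic energy at B3LYP-D3/TZVP in the gas phase (above the reactant as the data set optimised it on its own) of channel 2 lies 16.4 kcal/mol below that of channel 1. No winner is named among these channels: the data set holds further channels from this reactant that are not told here.

Do the product sides differ as well? The reaction energy in electronic energy at B3LYP-D3/TZVP in the gas phase (between the molecules of the two sides, each as the data set optimised it on its own) on channel 1, 45.6 kcal/mol, is higher than that on channel 2, -6.9 kcal/mol.

Now I go to the saddle points. I have three pictures per channel: reactant, saddle point and product. Bond orders are Wiberg bond orders in the IAO basis, at B3LYP-D3(BJ)/def2-SVP on the data set's geometries.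

I take channel 1. On its forming and its breaking bond: C2-O3 has made 75% of its change in bond order at the transition state of channel 1, and C8-C2 has made 53% of its change in bond order. At the transition state of channel 1, C8-C2 is less advanced than C2-O3. On average the two forming and breaking bonds stand at 64% of their change in bond order at the transition state of channel 1. The transition state of channel 1 is late.

Now channel 2, with the same questions. C1-C5 has made 29% of its change in bond order at the transition state of channel 2, and C8-C1 has made 68% of its change in bond order. C8-C1 is further along than C1-C5 at the transition state of channel 2. On average the two forming and breaking bonds stand at 48% of their change in bond order at the transition state of channel 2. The transition state of channel 2 is central.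

Two measures put the saddle points beside each other. The synchronicity at the transition state of channel 2, 0.59, is smaller than that at the transition state of channel 1, 0.83. The mean share of their change in bond order that the two forming and breaking bonds have made at the transition state of channel 2, 48%, is smaller than that at the transition state of channel 1, 64%.

Does the mean share of change in bond order go along with the barrier here?

In this pair the lower barrier in electronic energy at B3LYP-D3/TZVP in the gas phase goes with the smaller mean share of their change in bond order that the two forming and breaking bonds have made at the transition state.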